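A student asks: how high is the barrier when this azide meets this alkyne, and how much does that number depend on the level of theory?

Start with the bonds that `Clc1ccc([N:4]=[N+:5]=[N-:8])cc1.FC(F)(F)OC[C:2]#[CH:6]>>FC(F)(F)OC[c:2]1[n:8][n:5][n:4](-c2ccc(Cl)cc2)[cH:6]1` has to make: N4-C6 and N8-C2 are the new bonds. No atom loses a neighbour, and N5-N8 and C6-C2 stay as links of the product's ring. N4 is the azide nitrogen that carries the chlorinated benzene ring, N8 is the terminal nitrogen of the azide chain, and N5 stands between them. On the alkyne, C6 is the end carbon with its hydrogen. C2 is the inner carbon, and it bears the methylene group, which leads through oxygen to the trifluoromethyl group. Closing both new bonds gives a five-membered ring of N4, N5, N8, C2 and C6.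

As drawn, from left to right, this step is a 1,3-dipolar cycloaddition of an azide to an alkyne.

The saddle point and the minima on both sides were optimised at B3LYP-D3(BJ)/def2-SVP in gas phase, and every other level here is a single point on those geometries. What does a change of level do to the barrier on these structures? How high is the barrier at each level, and what becomes of the reaction energy?

Unless something else is named, an energy here is an electronic energy at B3LYP-D3(BJ)/def2-SVP in the gas phase and a barrier is counted from the separated molecules.

Three other levels stand beside the geometry's own: two share one functional and differ in basis set, and the third has a different functional. Take the shifts in that order. In electronic energy in the gas phase, the change from B3LYP-D3(BJ)/def2-SVP to M06-2X/6-31G(d)//B3LYP-D3(BJ)/def2-SVP raises the barrier, counted from the separated molecules, by 4.2 kcal/mol. With the basis set changed, in electronic energy in the gas phase, the change from B3LYP-D3(BJ)/def2-SVP to M06-2X/def2-TZVP//B3LYP-D3(BJ)/def2-SVP raises the barrier, counted from the separated molecules, by 8.4 kcal/mol. Turning to the other functional, in electronic energy in the gas phase, the change from B3LYP-D3(BJ)/def2-SVP to ωB97X-D/def2-SVP//B3LYP-D3(BJ)/def2-SVP raises the barrier, counted from the separated molecules, by 4.3 kcal/mol.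

Now the barriers themselves, in the same order. The starting level carries a barrier of 12.2 kcal/mol above the separated molecules, in electronic energy at B3LYP-D3(BJ)/def2-SVP in the gas phase. The first of the other levels has a barrier of 16.4 kcal/mol above the separated molecules, in electronic energy at M06-2X/6-31G(d)//B3LYP-D3(BJ)/def2-SVP in the gas phase. Next comes a barrier of 20.6 kcal/mol above the separated molecules, in electronic energy at M06-2X/def2-TZVP//B3LYP-D3(BJ)/def2-SVP in the gas phase. The last of the set has a barrier of 16.5 kcal/mol above the separated molecules, in electronic energy at ωB97X-D/def2-SVP//B3LYP-D3(BJ)/def2-SVP in the gas phase.

That leaves the two ends of the path, the separate azide and alkyne on one side and the ring on the other. What lies between them? The starting level has a reaction energy of -74.2 kcal/mol between the separate, relaxed molecules of the two sides, in electronic energy at B3LYP-D3(BJ)/def2-SVP in the gas phase. The first of the other levels has a reaction energy of -79.3 kcal/mol between the separate, relaxed molecules of the two sides, in electronic energy at M06-2X/6-31G(d)//B3LYP-D3(BJ)/def2-SVP in the gas phase. Next comes a reaction energy of -70.8 kcal/mol between the separate, relaxed molecules of the two sides, in electronic energy at M06-2X/def2-TZVP//B3LYP-D3(BJ)/def2-SVP in the gas phase. The last of the set has a reaction energy of -80.8 kcal/mol between the separate, relaxed molecules of the two sides, in electronic energy at ωB97X-D/def2-SVP//B3LYP-D3(BJ)/def2-SVP in the gas phase.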